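`C[C:4](C)=[S+:6][O-:8].N#C[C:9]#[C:3]C#N`

Which bonds change when this sulfine meets this alkyne, and how high is the barrier of the step?

The ring of reacting atoms at the saddle point has five members, C4, S6, O8, C3 and C9, and each carries its label in the reaction as drawn: `C[C:4](C)=[S+:6][O-:8].N#C[C:9]#[C:3]C#N>>C[C:4]1(C)[S:6][O:8][C:3](C#N)=[C:9]1C#N`. The step drawn here, read from left to right, is a 1,3-dipolar cycloaddition of a sulfine (a thiocarbonyl oxide) to an alkyne.

Take the sulfine, `C[C:4](C)=[S+:6][O-:8]`. Its three reacting atoms form a chain that runs from C4 through S6 to O8. C4 is bonded to two methyl groups and holds a double bond to S6. S6 carries a formal positive charge and is joined to O8 by a single bond. O8 carries a formal negative charge, and the molecule as a whole is neutral.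

Now the alkyne, `N#C[C:9]#[C:3]C#N`. Its two reacting atoms are C9 and C3, joined by a triple bond, and each of them bears one cyano group. The two ends of the alkyne are identical as drawn, and the labels tell them apart by the atom each one meets: C9 meets C4, and C3 meets O8.

Two bonds form. C4-C9 joins the carbon of the sulfine to one alkyne carbon, and O8-C3 joins the oxygen of the sulfine to the other. C4-S6 drops to a single bond. C9-C3 drops to a double bond. S6 and O8 are linked by a single line on both sides of the arrow.

The product, `C[C:4]1(C)[S:6][O:8][C:3](C#N)=[C:9]1C#N`, is one molecule with a new ring, and every atom of the two starting molecules is in it. C4 now bears its two methyl groups, S6 and C9. C3 and C9 hold their cyano groups on the double bond of the ring, and S6 and O8 have no formal charge as drawn.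

Counted from the separated molecules; in this class two molecules meet at the saddle point; all at B3LYP-D3(BJ)/def2-SVP, geometries and harmonic frequencies too, as ideal gases at 298.15 K and 1 atm each. From electronic to Gibbs free energy a barrier adds three changes: zero-point energy, thermal enthalpy, and entropy times minus the temperature. A correction of +12.0 kcal/mol leads from 7.1 kcal/mol in electronic energy to 19.1 kcal/mol in free energy. The entropy term alone comes to +12.0 kcal/mol: at the saddle point two molecules move as one unit, and free motion has turned into vibration. 615 reactions counted for the class: a median correction of +13.8 kcal/mol, four in five between +12.6 kcal/mol and +15.3 kcal/mol; here it lies under that range. A margin of 1.5 kcal/mol around the electronic barrier plus 13.8 kcal/mol took in at least four in five of these reactions: keep it for a further reaction. Here: 20.9 kcal/mol by the sum, 19.1 kcal/mol by the calculation: 1.8 kcal/mol apart, outside the margin. The def2-SVP basis is too small for the bonds of oxidised sulfur. With the geometries unchanged, a better level, ωB97M-V/def2-TZVP, gives this step an electronic barrier of 16.3 kcal/mol.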